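The forecaster pictured a hydrogen shift tied to the migration of a sigma bond, with the carbon-nitrogen double bond as the relay between them. The structures behind that thought can be set side by side. The reactant is `C1[C@H:4]2[CH2:6]O[CH:2]=[N:9][C@@H:5]12`, a three-membered carbon ring fused to a six-membered ring that holds the oxygen, the C2-N9 double bond and the methylene carbon C6. The product is `C1[CH2:4][C@H:6]2O[C@H:2]2[N:9]=[CH:5]1`, in which C6, C2 and the oxygen make up a three-membered ring fused to a six-membered ring with a double bond between N9 and C5. The changes between the two drawings can be read off bond by bond. C4-C5 breaks and C6-H6 breaks. C4-H6 forms and C6-C2 forms. C2-N9 drops to a single bond, and N9-C5 rises to a double bond. The reacting atoms make up a ring of six at the saddle point.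

On the barrier, the forecaster reasoned that two things would help: opening the small carbon ring should ease the cleavage of C4-C5, and the nitrogen with its lone pair should carry the shift of the double bond toward C5 without difficulty. Against this, the forecaster argued that H6 would have to move over a short but awkward distance, that the new C6-C2 bond would close a small oxygen ring with a cost of its own, and that the delocalisation of the oxygen lone pair into the carbon-nitrogen double bond would be given up. The forecaster concluded that the transition state would have to pay at once for a partly cleaved carbon-carbon bond, a hydrogen between two carbons and a small ring in the making. It reasoned that the barrier should therefore sit at the level it thought usual for many-bond rearrangements in small bicyclic frames, or a shade above. On geometry, the forecaster expected C4-C5 to be stretched beyond a single bond but not severed, and it expected H6 to stand roughly between its two carbons. The forecaster thought that breaking and making would balance, so that the transition state should be central.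

The data set of Grambow, Pattanaik and Green gives the saddle point and the energies at ωB97X-D3/def2-TZVP: enthalpies in the gas phase, each side as the set optimised it. Ours, at B3LYP-D3(BJ)/def2-SVP on the set's geometries, are the bond orders (Wiberg, IAO basis), the IAO charges and any energy named at that level. The set checked that the motion of the imaginary mode fits the bonds that change, and it reports no path followed down from the saddle point.

The geometry of the saddle point comes before the energies. The calculation gives lengths of 1.35 Å for C4-H6 and 1.93 Å for C6-C2 and 1.30 Å for C6-H6 and 2.09 Å for C4-C5 at the transition state. For reference, the reactant has C4-C5 measuring 1.50 Å in the reactant, and the product has C4-H6 measuring 1.09 Å in the product. The motion at the saddle point carries a single imaginary frequency of 1472i cm-1. The bond orders give each bond's share of its change: C4-C5 has made 67% of its change in bond order at the transition state, and C6-H6 has made 51% of its change in bond order. On the two forming bonds: C4-H6 has made 44% of its change in bond order, and C6-C2 has made 32% of its change in bond order. Over the whole set, on average the four forming and breaking bonds stand at 48% of their change in bond order. The relay through nitrogen shows a C2-N9 bond order of 1.53 and an N9-C5 bond order of 1.46.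

Now the energies. The calculation gives an 81.5 kcal/mol barrier above the reactant. The two sides differ by a reaction energy of 1.2 kcal/mol. For the way back the calculation gives a reverse barrier of 80.3 kcal/mol above the product.

The verdicts can be taken item by item. On the migrating hydrogen: the blind forecast of 1.35 Å for C4-H6 at the transition state is exactly the calculated value and counts as a hit. On the opening ring bond: the forecast of 2.15 Å for C4-C5 is 0.06 Å longer than the calculated value and counts as a hit. On the place of the saddle point between the two sides: the blind forecast that the transition state would be central holds: the saddle point is central. On the height: the blind forecast of 52.0 kcal/mol for the barrier lies 29.5 kcal/mol under the calculated value.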